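In `CC(=O)c1ccc([C:2]2=[CH:5][C@@H:1]3O[C@H:3]2[CH:4]=[CH:9]3)cc1` the one substituent on the bicycle sits on C2: a benzene ring that carries an acetyl group at its para position. C2 bears no hydrogen, and C5, its partner in the carbon-carbon double bond, bears one hydrogen. Next to these two stand the bridgeheads, each with one hydrogen: C3 is joined to C2, and C1 is joined to C5. The ring oxygen links C1 to C3. The other two-carbon bridge is the double bond between C4 and C9, with one hydrogen on each carbon, C4 joined to C3 and C9 joined to C1.

The step as drawn is `CC(=O)c1ccc([C:2]2=[CH:5][C@@H:1]3O[C@H:3]2[CH:4]=[CH:9]3)cc1>>CC(=O)c1ccc([C:2]#[CH:5])cc1.o1[cH:1][cH:9][cH:4][cH:3]1`. As drawn, from left to right, this step is a retro-Diels-Alder loss of an alkyne from a 7-oxanorbornadiene to a furan.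

Counting round the carbons, C1, C5, C2, C3, C4 and C9 make a six-membered ring. The oxygen spans this ring between C1 and C3, which gives two five-membered rings, one through C5 and C2, the other through C9 and C4. Two bonds break, C1-C5 and C3-C2, and these are the two single bonds that tie the substituted bridge to the bridgeheads. The two breaking bonds differ as drawn: C3-C2 ends at the carbon with the benzene ring, and C1-C5 ends at the carbon with the hydrogen. C2-C5 becomes a triple bond in `[CH:5]#[C:2]c1ccc(C(C)=O)cc1`, a terminal alkyne with the benzene ring on C2 and the hydrogen on C5. The ring through C9 and C4 remains as `[cH:4]1[cH:9][cH:1]o[cH:3]1`, where C1-C9 and C4-C3 each rise to a double bond and C9-C4 drops to a single bond. The acetyl group stays on the benzene ring, para to the new triple bond.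

The geometries come from B3LYP-D3(BJ)/def2-SVP; the barriers, electronic energies in the gas phase, count from the reactant at its lowest located minimum. +7.6 kcal/mol: by so much this step's barrier moves from B3LYP-D3(BJ)/def2-SVP, 34.4 kcal/mol, to ωB97M-V/def2-TZVP, 42.0 kcal/mol. Its class, 153 steps computed alike, has a median of +5.4 kcal/mol for that change, with eight of ten from +3.9 kcal/mol to +7.1 kcal/mol: this step lies over the upper end of that span. A next step of this class computed alike: its barrier at B3LYP-D3(BJ)/def2-SVP plus the class's median, give or take 1.7 kcal/mol, is what to expect at ωB97M-V/def2-TZVP: it held in eight of ten or more of these steps. Held against this step: the sum, 39.8 kcal/mol, lies 2.2 kcal/mol from the barrier at ωB97M-V/def2-TZVP, 42.0 kcal/mol: outside the allowance.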